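Let us start with what the drawing gives us: `CC[N+:9](=[CH2:6])[O-:4].CC(C)[C:1]#[C:2]C>>CC[N:9]1[CH2:6][C:2](C)=[C:1](C(C)C)[O:4]1`. C6 is a bare methylene end, doubly bonded to N9. N9 carries a formal positive charge, an ethyl group and O4, which carries the formal negative charge. On the other partner, C2 of the triple bond bears a methyl group and C1 bears an isopropyl group. Two bonds form, C6-C2 and O4-C1. C6-N9 drops to a single bond, and C1 and C2 stay joined by a double bond in the product. The product is a five-membered ring.

The step drawn here, read from left to right, is a 1,3-dipolar cycloaddition of a nitrone to an alkyne.

The forecaster reasoned that the alkyl groups on the alkyne gave neither partner a strong electronic bias. The forecaster expected the loss of the two pi systems to set the barrier. The isopropyl group on C1 should push the barrier up, since that carbon must receive O4. The methyl group on C2 should hamper the approach of C6. For the overall energy, the forecaster reasoned that trading the triple bond and the nitrone pi bond for two sigma bonds and a ring double bond would be strongly exothermic. It expected the weak nitrogen-oxygen bond in the ring to temper this slightly.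

Now we ask how high the climb is. Let us fix the convention for the board: unless the sentence names something else, read every energy as electronic energy at ωB97M-V/def2-TZVP on geometries from B3LYP-D3(BJ)/def2-SVP in the gas phase and every barrier as measured from the separated molecules. The calculation arrives at a barrier that comes to 15.1 kcal/mol in electronic energy above the separated molecules at ωB97M-V/def2-TZVP//B3LYP-D3(BJ)/def2-SVP in the gas phase. The blind forecast of 16.0 kcal/mol for the barrier in electronic energy above the separated molecules at ωB97M-V/def2-TZVP//B3LYP-D3(BJ)/def2-SVP in the gas phase turned out 0.9 kcal/mol too high, which counts as a hit.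

Next we leave the structures alone and change the level. Keeping the structures of the saddle point and of the minima on both sides as B3LYP-D3(BJ)/def2-SVP gave them, the barrier in electronic energy above the separated molecules in the gas phase is 9.8 kcal/mol at B3LYP-D3(BJ)/def2-SVP, 14.5 kcal/mol at M06-2X/6-311+G(d,p), 15.5 kcal/mol at ωB97X-D/6-311+G(d,p) and 15.1 kcal/mol at ωB97M-V/def2-TZVP. Going from B3LYP-D3(BJ)/def2-SVP to M06-2X/6-311+G(d,p)//B3LYP-D3(BJ)/def2-SVP, in electronic energy in the gas phase, raises the barrier, counted from the separated molecules, by 4.7 kcal/mol. Likewise, going from B3LYP-D3(BJ)/def2-SVP to ωB97X-D/6-311+G(d,p)//B3LYP-D3(BJ)/def2-SVP, in electronic energy in the gas phase, raises the barrier, counted from the separated molecules, by 5.7 kcal/mol.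

Where does the step lead? The path closes with a reaction energy of -39.0 kcal/mol in electronic energy between the minima at the two ends of the path at B3LYP-D3(BJ)/def2-SVP in the gas phase. We also write down a reaction energy of -41.5 kcal/mol in electronic energy between the minima at the two ends of the path at ωB97M-V/def2-TZVP//B3LYP-D3(BJ)/def2-SVP in the gas phase. The board then takes a reaction energy of -50.1 kcal/mol in electronic energy between the separate, relaxed molecules of the two sides at ωB97M-V/def2-TZVP//B3LYP-D3(BJ)/def2-SVP in the gas phase. The blind forecast of -40.0 kcal/mol for the reaction energy in electronic energy between the separate, relaxed molecules of the two sides at ωB97M-V/def2-TZVP//B3LYP-D3(BJ)/def2-SVP in the gas phase turned out 10.1 kcal/mol too high.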